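The ring of atoms in which the bonds change, in `C#[C:1][N:8](N)[C:9](C)=[O:2]>>C#[C:1][O:2]/[C:9](C)=[N:8]/N`, is a ring of four atoms at the saddle point: C1, N8, C9 and O2. What changes in this step is this: a carbon-oxygen bond forms, a carbon-nitrogen bond breaks, a carbon-nitrogen single bond becomes a double bond and a carbon-oxygen double bond becomes a single bond; the class of this step holds steps that start from one molecule, taken from two public data sets and computed anew, that share one pattern of such changes with it. In the steps of one class the same bonds change and the same ones share an atom; the members have at most 10 non-hydrogen atoms. The reactant is one open-chain molecule built round N8. That nitrogen carries three groups: an ethynyl group through C1, an amino group, and an acetyl group through C9. C1 has its triple bond to the terminal carbon, which bears one hydrogen. C9 bears a methyl group and is double-bonded to O2, so O2 stands two bonds from N8 and three from C1. N8 has no hydrogen of its own; the two hydrogens on that side are on the amino nitrogen. Neither side of the drawing has a formal charge. The ethynyl carbon C1 changes partner in this step: N8-C1 breaks and C1-O2 forms. Between those two atoms, C9-O2 drops to a single bond and N8-C9 rises to a double bond. New in the product is O2 as the link between C1 and C9, with C9 bearing the methyl group, O2 and the double bond to N8, and N8 bearing C9 and the amino group. Measured from the minimum at the reactant end of the path, the two barriers share one level, B3LYP-D3(BJ)/def2-SVP in the gas phase, which also gave geometries and harmonic frequencies; in this class one molecule passes through the saddle point. The energy that vibrations keep at absolute zero, the zero-point energy, differs between starting point and saddle point: that difference is added to the electronic barrier. This step has an electronic barrier of 60.3 kcal/mol; with zero-point energy it stands at 58.7 kcal/mol: a correction of -1.6 kcal/mol. Counted over 111 of the class's steps, the correction has a median of -2.5 kcal/mol; the middle four fifths reach from -2.8 kcal/mol to -1.6 kcal/mol; the step told here lies at the upper end of that range. An estimate for a further step of the class: its electronic barrier with 2.5 kcal/mol taken off, give or take 0.9 kcal/mol; at least four counted steps in five bear that out. For this step the median correction gives 57.8 kcal/mol, the computed barrier 58.7 kcal/mol: a gap of 0.9 kcal/mol, inside the margin.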